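Start with what the forecaster could see, and what it could not. It had the two structures, the bonds that change, the level and the medium; it had no calculated number at all. You get the same view now, with the reacting atoms labelled: `C[O:9][CH2:8][N:4]=[C:7]=N>>[H]/N=[C:7](\[N:4]=[CH2:8])[O:9]C`.

What can you read off this drawing? On the left, O9 carries a methyl group and is bonded to the methylene carbon C8. C8 is joined to N4, and N4 is doubly bonded to C7, the central carbon of a carbodiimide, whose other double bond runs to a nitrogen bearing hydrogen. On the right, O9 is bonded to C7, and C8 has become a terminal methylene doubly bonded to N4. Which bonds must change? O9-C7 forms and C8-O9 breaks, while N4-C7 drops to a single bond and C8-N4 rises to a double bond. The reacting atoms C7, N4, C8 and O9 form a ring of four atoms at the transition state.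

What can someone make of that with no computer at hand? The forecaster pictured the oxygen leaving C8 while attacking the electrophilic carbon C7. It reasoned that the saddle point would be partly ionic. The forecaster argued that the lone pair on N4 should help carry positive charge at C8, and that C7 should be a good acceptor. It judged that this internal push and pull would lower the barrier. The forecaster thought that the four-membered geometry would cost energy, and that the oxygen would have to migrate over a distance. From that balance it guessed a figure for the barrier. The forecaster expected both partial bonds to be long and comparable. It judged such a nearly square geometry to be central. It expected C8-O9 to be stretched a long way, and it expected O9-C7 to be slightly longer still.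

Now for the calculation: what follows is electronic energy at M06-2X/def2-TZVP on geometries from B3LYP-D3(BJ)/def2-SVP in the gas phase wherever nothing else is named, with each barrier counted from the minimum at the reactant end of the path. Is there a stop along the way? The path runs in one stage. For the overall shift the calculation has a reaction energy in electronic energy between the minima at the two ends of the path at M06-2X/def2-TZVP//B3LYP-D3(BJ)/def2-SVP in the gas phase that comes to -3.9 kcal/mol. And how high is the pass you have to cross? Keeping the structures of the saddle point and of the minima on both sides as B3LYP-D3(BJ)/def2-SVP gave them, the barrier in electronic energy above the minimum at the reactant end of the path in the gas phase is 50.3 kcal/mol at B3LYP-D3(BJ)/def2-SVP, 48.8 kcal/mol at ωB97M-V/def2-TZVP and 52.4 kcal/mol at M06-2X/def2-TZVP. The blind forecast of 33.0 kcal/mol for the barrier in electronic energy above the minimum at the reactant end of the path at M06-2X/def2-TZVP//B3LYP-D3(BJ)/def2-SVP in the gas phase was 19.4 kcal/mol too low.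

Next, look at the geometry, beginning with the bond being lost. It begins with C8-O9 measuring 1.40 Å at the reactant end of the path, and the top of the climb has C8-O9 measuring 1.77 Å at the transition state. The forecast of 1.90 Å for C8-O9 was 0.13 Å too long, which counts as a hit. The new bond finishes as O9-C7 measuring 1.35 Å at the product end of the path; the top of the climb has O9-C7 measuring 1.56 Å at the transition state. The forecast of 2.00 Å for O9-C7 was 0.44 Å too long. Set the two side by side: O9-C7 at the transition state, 1.56 Å, is shorter than C8-O9, 1.77 Å.

What do the electrons do meanwhile? The charges are IAO charges and the bond orders are of Wiberg's kind, in the IAO basis, at B3LYP-D3(BJ)/def2-SVP. The two ring bonds on O9 carry a bond order of 0.70 for O9-C7 at the transition state and a bond order of 0.55 for C8-O9. The two ring bonds on N4 carry a bond order of 1.34 for N4-C7 and a bond order of 1.30 for C8-N4. O9-C7 stands at 67% of its change in bond order, and C8-O9 stands at 45% of its change in bond order. On average the two forming and breaking bonds stand at 56% of their change in bond order. As to the look of the saddle point, the blind forecast that the transition state would be central holds: the saddle point is central.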